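`CO[c:4]1o[cH:3][cH:7][cH:9]1.C/[N:1]=[CH:6]/C1CC1`

What does the barrier of this furan and imine cycloaddition do when the cyclopropyl group on C6 is replaced by a 1,3-dioxolan-2-yl group?

Let us begin with the drawings. The cyclopropyl member is `CO[c:4]1o[cH:3][cH:7][cH:9]1.C/[N:1]=[CH:6]/C1CC1>>CO[C@@:4]12O[C@@H:3]([CH:7]=[CH:9]1)[C@@H:6](C1CC1)[N:1]2C`. The other member keeps the same furan, and its imine is `C/[N:1]=[CH:6]/C1OCCO1`. In the furan, C3 and C4 are the two ring carbons next to the ring oxygen. C3 carries a hydrogen and C4 carries the methoxy group. In the imine, N1 carries a methyl group and C6 carries the group that varies. Two bonds form, C3-C6 and C4-N1. The change therefore sits directly on an atom that gains a bond, and everything else in the two reactions is alike.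

From the structures alone, the forecaster reasoned that the methoxy group would make the furan a strong donor. It expected the barrier to drop with a better acceptor on the imine side. It reasoned that the acetal carbon would pull electron density from C6 through its two oxygens. The cyclopropyl ring was expected to push density into the imine and make it a poorer acceptor. The forecaster concluded that the 1,3-dioxolan-2-yl member would have the lower barrier, and it guessed a size for the gap.

The setting, unless another is named: electronic energy, ωB97M-V/def2-TZVP//B3LYP-D3(BJ)/def2-SVP, the gas phase, with a barrier measured from the separated molecules. The blind forecast that the 1,3-dioxolan-2-yl member would have the lower barrier holds: the barrier in electronic energy above the separated molecules at ωB97M-V/def2-TZVP//B3LYP-D3(BJ)/def2-SVP in the gas phase for the cyclopropyl member, 27.9 kcal/mol, is higher than that for the 1,3-dioxolan-2-yl member, 23.1 kcal/mol. Now the size of the gap. The blind forecast of 2.0 kcal/mol for the gap by which the 1,3-dioxolan-2-yl member would lie below the other, both barriers taken in electronic energy above the separated molecules at ωB97M-V/def2-TZVP//B3LYP-D3(BJ)/def2-SVP in the gas phase, came out 2.8 kcal/mol too small. Member against member, the barrier in electronic energy above the separated molecules at ωB97M-V/def2-TZVP//B3LYP-D3(BJ)/def2-SVP in the gas phase of the 1,3-dioxolan-2-yl member lies 4.8 kcal/mol below that of the cyclopropyl member.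

Next, look inside the two transition states. By bond order is meant the Wiberg bond order in the IAO basis, by charge the IAO charge, at B3LYP-D3(BJ)/def2-SVP. Start at C6, the atom that carries the changed group: the charge on C6 at the transition state of the 1,3-dioxolan-2-yl member, -0.02 e, is more negative than that at the transition state of the cyclopropyl member, 0.01 e. The other imine atom is N1, and there the charge on N1 at the transition state of the cyclopropyl member, -0.38 e, is more positive than that at the transition state of the 1,3-dioxolan-2-yl member, -0.42 e. Turning to the furan end and the forming bonds, the two members are about the same in the mean share of their change in bond order that the two forming bonds have made, the charge on C3 and the charge on C4, all at the transition state.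

How evenly do the two forming bonds change? In the calculation, the synchronicity at the transition state of the cyclopropyl member, 0.75, is larger than that at the transition state of the 1,3-dioxolan-2-yl member, 0.64. Within the 1,3-dioxolan-2-yl member, at the transition state of the 1,3-dioxolan-2-yl member, C4-N1 is less advanced than C3-C6. As for the position along the path, the transition state is central in both members.

Where does the step end? The reaction energy in electronic energy between the separate, relaxed molecules of the two sides at ωB97M-V/def2-TZVP//B3LYP-D3(BJ)/def2-SVP in the gas phase for the cyclopropyl member, -6.9 kcal/mol, is higher than that for the 1,3-dioxolan-2-yl member, -10.3 kcal/mol.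

One pair of barriers remains to be read: the barrier in electronic energy above the separated molecules at B3LYP-D3(BJ)/def2-SVP in the gas phase for the 1,3-dioxolan-2-yl member, 18.0 kcal/mol, is lower than that for the cyclopropyl member, 25.4 kcal/mol.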